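Acetoxymethyl member: `[CH:6]#[CH:5].CC(=O)OC[S:8][OH:9]>>CC(=O)OC[S@:8]([CH:5]=[CH2:6])=[O:9]`. 3-pyridyl member: `[CH:6]#[CH:5].c1cncc([S:8][OH:9])c1>>c1cncc([S@:8]([CH:5]=[CH2:6])=[O:9])c1`.

Taken from left to right as drawn, each of the two reactions is a syn addition of a sulfenic acid to an alkyne over five centres, giving the vinyl sulfoxide.

Common to both reactions is the alkyne on the left-hand side, with C5 and C6 joined by a triple bond, and the sulfenic acid beside it, in which S8 bears O9 and O9 bears H9. On the right-hand side of each stands one molecule, the vinyl sulfoxide. That side has two bonds that the left-hand side lacks: C5-S8, which joins an alkyne carbon to sulfur, and C6-H9, which places the hydrogen on the other alkyne carbon. O9-H9 is gone. As drawn, C5 and C6 share a double bond on the right, and the sulfur-oxygen bond, single on the left, is double there. The one group that is changed is the substituent on S8. In the acetoxymethyl member it is attached through a methylene carbon, which bears the oxygen of an acetate ester; in the 3-pyridyl member it is attached through a carbon of a pyridine ring, with one ring carbon between that atom and the ring nitrogen. On both sides of each reaction this group stands directly on S8, an atom whose bonds change, while its ester carbonyl or ring nitrogen lies further off.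

Right-hand side less left-hand side, taken between the separate, relaxed molecules of the two sides: that is either member's reaction energy; reactants and products keep the structures optimised at B3LYP-D3(BJ)/def2-SVP, at whichever level their energy is computed; which member has the lower, that is the more negative, reaction energy is said only for differences above 1.0 kcal/mol; the four reaction energies are electronic energies, computed for the gas phase.

The acetoxymethyl member has a reaction energy of -23.2 kcal/mol at M06-2X/def2-TZVP, the 3-pyridyl member one of -27.7 kcal/mol, so that the 3-pyridyl member lies 4.5 kcal/mol lower.

Taken at ωB97M-V/def2-TZVP, the reaction energy is -25.4 kcal/mol in the acetoxymethyl member's case and -30.6 kcal/mol in the 3-pyridyl member's, so that the 3-pyridyl member lies 5.2 kcal/mol lower.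

Subtracting the acetoxymethyl member's reaction energy from the 3-pyridyl member's gives the energy of a formal exchange: the 3-pyridyl member's reaction forwards, the acetoxymethyl member's backwards.

Putting ωB97M-V/def2-TZVP in place of M06-2X/def2-TZVP shifts the acetoxymethyl member's reaction energy by -2.2 kcal/mol and the 3-pyridyl member's by -2.9 kcal/mol; the difference reads -4.5 kcal/mol at M06-2X/def2-TZVP and -5.2 kcal/mol at ωB97M-V/def2-TZVP and so changes by 0.7 kcal/mol.

In this class, where 279 pairs of 200 reactions are counted, the median sizes are 2.9 kcal/mol for the shift of a reaction energy and 0.2 kcal/mol for the change of a difference; in eight pairs out of ten the change stays at 0.7 kcal/mol or less; ranking is possible at M06-2X/def2-TZVP for 184 pairs: at ωB97M-V/def2-TZVP the ranking comes out the same in 170, opposite in none, too close to call in 14; the pairs counted for the class include this pair.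

Looking ahead to the next pair of this class, carry the difference at M06-2X/def2-TZVP over unchanged; eight times out of ten the difference at ωB97M-V/def2-TZVP lies within 0.7 kcal/mol of that; the lower member stays the lower in 170 of 184 pairs that can be ranked; one reaction energy alone shifts by 2.9 kcal/mol in the median, at least double the 0.2 kcal/mol of a difference; whether either level is right in itself, these counts do not say.

This pair: a change of 0.7 kcal/mol in the difference, within the 0.7 kcal/mol that covers eight pairs in ten; the ranking is the same both times: the 3-pyridyl member lies lower at M06-2X/def2-TZVP and at ωB97M-V/def2-TZVP.

How often such an estimate holds was counted on some computed cases of the class; for further cases it may hold less often.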